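`CC(C)S(=O)(=O)[N:1]=[S@:4](C)[CH2:2][CH:9]=[CH2:5]`

Start with what sits around the reacting atoms. Sulfur S4 carries a methyl group, the allyl chain through its methylene carbon C2, and a double bond to nitrogen N1. N1 carries a sulfonyl group, and that sulfonyl group bears an isopropyl group. Along the chain, C2 is joined to the middle carbon C9, and C9 is joined by a double bond to the terminal methylene carbon C5. N1 is bonded to S4, S4 to C2, C2 to C9 and C9 to C5, so one unbroken chain runs from N1 to C5.

The step as drawn is `CC(C)S(=O)(=O)[N:1]=[S@:4](C)[CH2:2][CH:9]=[CH2:5]>>CC(C)S(=O)(=O)[N:1]([CH2:5][CH:9]=[CH2:2])[S:4]C`. As drawn, from left to right, this step is a [2,3] rearrangement of an allyl sulfilimine to an N-allyl sulfenamide. Reading the two sides against each other, C5-N1 forms and C2-S4 breaks. C9-C2 rises to a double bond, and C5-C9 and N1-S4 drop to single bonds. On the right-hand side S4 keeps its methyl group and its bond to N1, and N1 has three neighbours: the sulfonyl sulfur, S4 and C5.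

From these structures the forecaster reasoned that the step would be pericyclic and would pass through one cyclic transition state. The path should then run in a single stage. Neither the breaking bond nor the forming bond should clearly lead, so the two were expected to change together. The forecaster argued that a weak sulfur-nitrogen bond would be traded for a strong carbon-nitrogen bond, which is mistaken: the sulfur-nitrogen bond only drops from double to single, and the bond given up is the carbon-sulfur one. That driving force, as the forecaster saw it, should place the transition state early on the path. The forecaster thought the carbon-sulfur bond would be weak to begin with, and it reasoned that this should hold the barrier down.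

Now the calculation. Here the level is B3LYP-D3(BJ)/def2-SVP in the gas phase, energies are told in electronic energy and a barrier is measured from the minimum at the reactant end of the path, save where something else is named. Bond orders are Wiberg bond orders in the IAO basis. Watch N1 and C5, and watch S4 and C2. In the calculation, the point at 1% of the stretch of the path in which the bonds change has an electronic energy at B3LYP-D3(BJ)/def2-SVP in the gas phase of 7.8 kcal/mol above the minimum at the reactant end of the path, with 2.93 Å for C5-N1 (bond order 0.03), 1.95 Å for C2-S4 (0.76).

Where does the transition state lie? The transition state comes at 46% of the stretch of the path in which the bonds change. As for its place, the blind forecast that the transition state would be early holds: early or late is judged here by the bond orders: on average the two forming and breaking bonds have come 39% of their way at the transition state (early under 40%, late over 60%), which makes it early; the place on the way, in per cent of the stretch, is a second measure. At the transition state, C2-S4 is further along than C5-N1.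

How high is the climb? The calculation gives a barrier that comes to 26.0 kcal/mol in electronic energy above the minimum at the reactant end of the path at ωB97M-V/def2-TZVP//B3LYP-D3(BJ)/def2-SVP in the gas phase. The path's own figure is a barrier that comes to 15.6 kcal/mol in electronic energy above the minimum at the reactant end of the path at B3LYP-D3(BJ)/def2-SVP in the gas phase. The blind forecast of 20.0 kcal/mol for the barrier in electronic energy above the minimum at the reactant end of the path at B3LYP-D3(BJ)/def2-SVP in the gas phase lies 4.4 kcal/mol over the calculated value.

The same two pairs, N1 with C5 and S4 with C2, come up again at the next point. Along the path, the point at 50% of the stretch of the path in which the bonds change has an electronic energy at B3LYP-D3(BJ)/def2-SVP in the gas phase of 15.6 kcal/mol above the minimum at the reactant end of the path, with 2.33 Å for C5-N1 (bond order 0.29), 2.47 Å for C2-S4 (0.37). The point at 50% of that stretch is not the path's end: its energy stands 37.2 kcal/mol above the minimum at the product end of the path. The whole step has a reaction energy of -21.6 kcal/mol in electronic energy between the minima at the two ends of the path at B3LYP-D3(BJ)/def2-SVP in the gas phase.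

Do the two bonds change together or one after the other? C2-S4 is half changed at 45% of the stretch of the path in which the bonds change, and C5-N1 is half changed at 66% of that stretch. On the sequence, the blind forecast that the two bonds would change together along the path does not hold: along the path C5-N1 lags behind C2-S4. The forecast that the path would run in one stage holds: along the path the bonds change in one stage. Oxidised sulfur needs a larger basis than def2-SVP. With the geometries unchanged, a better level, ωB97M-V/def2-TZVP, gives this step a reaction energy of -14.9 kcal/mol.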